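Every bond stays in place on both sides of this step, and the same atoms make up the same rings throughout: `Cc1cc([CH2:4][N:7]2[CH2:1][CH2:6][CH:8]([O:2]C)[CH2:3][CH2:5]2)nn1C1CCCCC1`. No bond forms or breaks: this is a piperidine ring leaving its chair. Read round, the ring runs N7-C1-C6-C8-C3-C5 and returns to N7, and these atoms form the moving part. Behind both geometries and energies stands a neural network potential named OrbMol v2. The ring methylenes C1 and C5 flank the nitrogen N7, while C6 and C3 join them to C8, the carbon across the ring from N7. Two groups stand on this ring. On N7 sits the methylene C4, which leads to a pyrazole ring carrying a methyl group and, on the ring nitrogen beside that methyl group, a cyclohexyl group. On C8 sits O2, the oxygen of a methoxy group. The pyrazole and the cyclohexyl lie outside the moving part and travel at the end of C4.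

The drawing leaves the shape of the ring open. In the chair, is each of C4 and O2 axial or equatorial? In the chair, C4 on N7 is equatorial and O2 on C8 is axial. The path starts from this chair, which need not be the lower one. What forms stand at the two ends of the step? The ring sets out as a chair and ends as a twist-boat. Does the total pucker of the ring change by the saddle point, or only beyond it? In the chair the total pucker of the ring is 0.58 Å, at the transition state 0.59 Å, in the twist-boat 0.79 Å. Does the nitrogen N7 alter its shape along the way? The sum of the three bond angles at N7 reads 334° at the transition state, against about 335° in the chair and about 340° in the twist-boat. The potential imitates ωB97M-V with def2-TZVPD.

The three points lie on one path, and the energies are read along it. How much does the step cost, and how much of that cost remains in the final form? Values are gas-phase electronic energy, measured from the starting minimum. The path begins with a climb of 10.5 kcal/mol to the saddle point. The path was traced from a single initial conformer. Counted from the start, the final form is 5.6 kcal/mol higher. From the twist-boat, the saddle point stands at a barrier of 4.9 kcal/mol for the way back. This is the first leg of a ring inversion; the way on to the other chair was not computed.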